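In `CC(=O)[N-:2][N+:6](C)=[CH2:7]`, N2 carries a formal negative charge and an acetyl group. N6 next to it carries a methyl group and a formal positive charge, and it is double-bonded to C7, a bare methylene end. In `c1coc([C:9]#[CH:3])c1`, the triple bond joins C9, which bears the furan ring, to C3, which bears one hydrogen.

Which bonds can form between these two molecules? Two bonds form on either path, and the fork lies in how the ends pair up. The path named substituted carbon at nitrogen brings C9 to N2: `CC(=O)[N-:2][N+:6](C)=[CH2:7].c1coc([C:9]#[CH:3])c1>>CC(=O)[N:2]1[N:6](C)[CH2:7][CH:3]=[C:9]1c1ccco1`. There C7-C3 forms and N2-C9 forms. The path named substituted carbon at carbon brings C9 to C7: `CC(=O)[N-:2][N+:6](C)=[CH2:7].c1coc([C:9]#[CH:3])c1>>CC(=O)[N:2]1[N:6](C)[CH2:7][C:9](c2ccco2)=[CH:3]1`. There C7-C9 forms and N2-C3 forms. On both paths C7-N6 drops to a single bond and C3-C9 drops to a double bond.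

What might the structures alone lead one to look for? The forecaster reasoned that the furan ring would donate into the triple bond. It reasoned that the alkyne would then act as the nucleophilic partner and the other molecule as the electrophilic one. The forecaster expected the larger lobe of the alkyne's filled orbital on C3. The forecaster expected the empty orbital of the other molecule to be concentrated on C7. Matching these lobes should join C7 to C3 and N2 to C9. The forecaster reasoned that this pairing would build positive character on C9, where the furan ring could delocalize it. The rival pairing should leave that character on C3 with no such help. The forecaster expected that the path with the substituted carbon at nitrogen would have the lower barrier. It guessed a size for the gap as well.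

The level is ωB97M-V/def2-TZVP//B3LYP-D3(BJ)/def2-SVP in the gas phase, the energies are given in electronic energy and a barrier is counted from the separated molecules, unless something else is named. On the order of the two barriers, the blind forecast that the substituted carbon at nitrogen path would have the lower barrier does not hold: the barrier in electronic energy above the separated molecules at ωB97M-V/def2-TZVP//B3LYP-D3(BJ)/def2-SVP in the gas phase on the substituted carbon at nitrogen path, 11.6 kcal/mol, is higher than that on the substituted carbon at carbon path, 10.1 kcal/mol. The blind forecast of 2.5 kcal/mol for the gap by which the substituted carbon at nitrogen path would lie below the other, both barriers taken in electronic energy above the separated molecules at ωB97M-V/def2-TZVP//B3LYP-D3(BJ)/def2-SVP in the gas phase, came out 4.0 kcal/mol too large.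

Where does that leave the two paths side by side? The substituted carbon at carbon path is favoured over the substituted carbon at nitrogen path, of the paths computed. In the calculation, the barrier in electronic energy above the separated molecules at ωB97M-V/def2-TZVP//B3LYP-D3(BJ)/def2-SVP in the gas phase of the substituted carbon at nitrogen path lies 1.5 kcal/mol above that of the substituted carbon at carbon path.

What do the two transition states look like? Take the path that joins C7 to C3. Its saddle point shows C7-C3 at 2.16 Å and N2-C9 at 2.57 Å at the transition state of the substituted carbon at nitrogen path. The rival saddle point has C7-C9 at 2.38 Å and N2-C3 at 2.22 Å at the transition state of the substituted carbon at carbon path.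

How far have the new bonds come in each? Here the bond orders are of Wiberg's kind, in the IAO basis, at B3LYP-D3(BJ)/def2-SVP. C7-C3 stands at 33% of its change in bond order at the transition state of the substituted carbon at nitrogen path, and N2-C9 stands at 14% of its change in bond order. C7-C3 is further along than N2-C9 at the transition state of the substituted carbon at nitrogen path. On the rival path, C7-C9 stands at 23% of its change in bond order at the transition state of the substituted carbon at carbon path, and N2-C3 stands at 24% of its change in bond order. For this pair of bonds, at the transition state of the substituted carbon at carbon path, N2-C3 and C7-C9 are about equally far along.

Where along the way do the saddle points lie? The transition state is early in both paths.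

What of the two products? The reaction energy in electronic energy between the separate, relaxed molecules of the two sides at ωB97M-V/def2-TZVP//B3LYP-D3(BJ)/def2-SVP in the gas phase on the substituted carbon at carbon path, -66.6 kcal/mol, is lower than that on the substituted carbon at nitrogen path, -63.0 kcal/mol.

And the barriers at the level used for the geometries? The barrier in electronic energy above the separated molecules at B3LYP-D3(BJ)/def2-SVP in the gas phase on the substituted carbon at carbon path, 5.0 kcal/mol, and that on the substituted carbon at nitrogen path, 5.4 kcal/mol, are about the same.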